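What catches the eye first in `C1CC1/[N:3]=[CH:5]/[CH:1]=[CH:7]\[CH3:2]>>C1CC1[NH:3]/[CH:5]=[CH:1]\[CH:7]=[CH2:2]`? The forecaster thought of a hydrogen crossing a conjugated chain from the methyl carbon C2 to the imine nitrogen N3. What has to be known before anything can be estimated? The connections come straight from the drawing. C2 is bonded to C7, C7 is doubly bonded to C1, C1 is bonded to C5, and C5 is doubly bonded to N3, which also carries the cyclopropyl ring. Comparing the two sides, H2-C2 breaks and H2-N3 forms. C5-N3 drops to a single bond, C1-C5 rises to a double bond, C7-C1 drops to a single bond and C2-C7 rises to a double bond.

The forecaster reasoned that the cis geometry about C1-C7 would bring the methyl group and the nitrogen close. It reasoned, mistakenly, that only a rotation of the methyl group would be needed to reach the cyclic geometry: the chain must also adopt the s-cis conformation about C1-C5. The forecaster reasoned that the barrier would stem from H2-C2 being partly broken while the pi system reorganised. It thought that the lone pair and electronegativity of nitrogen would ease the transfer slightly. The forecaster pictured the hydrogen between carbon and nitrogen with both partial bonds stretched beyond their normal lengths. It expected H2-N3 to be slightly shorter than H2-C2, since nitrogen would by nature hold a hydrogen closer than carbon. The transition state as a whole should lie roughly midway between the two ends.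

The step drawn here, read from left to right, is a [1,5] sigmatropic shift of hydrogen from a methyl group, cis to the imine carbon and facing the lone pair of nitrogen, to the nitrogen of a 1-azadiene, giving a dienamine.

What needs checking before any of this can be weighed? The stationary point between the two ends has to be a genuine saddle point, and the optimised structure has a single imaginary frequency of 1769i cm-1. Where, then, does the hydrogen stand on that saddle? On the carbon side the starting point is H2-C2 measuring 1.10 Å at the reactant end of the path. The calculation then has H2-C2 measuring 1.41 Å at the transition state, and the forecast of 1.42 Å for H2-C2 came out 0.01 Å too long, which counts as a hit. The nitrogen side has H2-N3 measuring 1.02 Å at the product end of the path. The saddle point itself has H2-N3 measuring 1.32 Å at the transition state. The forecast of 1.33 Å for H2-N3 came out 0.01 Å too long, which counts as a hit.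

A length tells where an atom stands, and it leaves open what each bond is still worth. The next question needs a second yardstick: by bond order is meant the Wiberg bond order in the IAO basis, by charge the IAO charge, at B3LYP-D3(BJ)/def2-SVP. What are the bonds worth at the saddle point? The two bonds to the migrating atom stand with H2-N3 with a bond order of 0.45 at the transition state and H2-C2 with a bond order of 0.44. Along the chain, the calculation has C2-C7 with a bond order of 1.36 and C1-C5 with a bond order of 1.34. The remaining two bonds of the chain show C7-C1 with a bond order of 1.48 and C5-N3 with a bond order of 1.51.

Those values mean little without the two ends beside them. Measured against those ends, H2-N3 has covered 50% of the way to its product bond order, and H2-C2 has covered 54% of the way to its product bond order. On average the two forming and breaking bonds stand at 52% of their change in bond order. On the look of the saddle point, the blind forecast that the transition state would be central holds: this is a central transition state. At the transition state, H2-C2 and H2-N3 are about equally far along, and the calculation has a synchronicity of 0.97 at the transition state. Along the path the bonds change in one stage.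

What does the motion across the saddle look like? H2-N3 makes up 53% of the stretching of the two forming and breaking bonds in the imaginary mode, and H2-C2 makes up 47% of the stretching of the two forming and breaking bonds in the imaginary mode. Does charge move along with the atom? The migrating atom carries 0.15 e on H2 at the reactant end of the path and 0.21 e on H2 at the transition state. The carbon it leaves has -0.39 e on C2 at the reactant end of the path and -0.45 e on C2 at the transition state. The nitrogen it approaches has -0.27 e on N3 at the reactant end of the path and -0.27 e on N3 at the transition state.

An energy means nothing until its reference is stated. The setting, unless another is named: electronic energy with zero-point energy, ωB97M-V/def2-TZVP//B3LYP-D3(BJ)/def2-SVP, the gas phase, with a barrier measured from the minimum at the reactant end of the path. How do the two ends of the step compare? The step carries a reaction energy of 4.5 kcal/mol between the minima at the two ends of the path, in electronic energy with zero-point energy at ωB97M-V/def2-TZVP//B3LYP-D3(BJ)/def2-SVP in the gas phase. Does a surrounding medium alter the picture? For a polar one, the barrier, counted from the reactant at its lowest located minimum, rises by 1.2 kcal/mol on the way from the gas phase into a conductor-like polarizable continuum model of acetonitrile, at B3LYP-D3(BJ)/def2-SVP, in electronic energy. For a nonpolar one, the barrier, counted from the reactant at its lowest located minimum, moves by 0.2 kcal/mol on the way from the gas phase into the SMD (solvation model based on density) continuum model of toluene, at B3LYP-D3(BJ)/def2-SVP, in electronic energy: the two values count as about the same.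

That leaves the height of the climb, and the question of how much it depends on the functional. On the geometries optimised at B3LYP-D3(BJ)/def2-SVP, the saddle point's and those of the minima on both sides, the barrier in electronic energy with zero-point energy above the minimum at the reactant end of the path in the gas phase comes to 24.7 kcal/mol at B3LYP-D3(BJ)/def2-SVP, 26.0 kcal/mol at B3LYP-D3(BJ)/def2-TZVP, 27.5 kcal/mol at M06-2X/def2-TZVP, 27.5 kcal/mol at ωB97X-D/def2-TZVP and 28.1 kcal/mol at ωB97M-V/def2-TZVP. The blind forecast of 33.0 kcal/mol for the barrier in electronic energy with zero-point energy above the minimum at the reactant end of the path at ωB97M-V/def2-TZVP//B3LYP-D3(BJ)/def2-SVP in the gas phase came out 4.9 kcal/mol too high.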